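`FC(F)(F)[C:2]#[N+:9][O-:1].O=C1CC[CH:8]=[C:6]1Br`

Two bonds have to be made in this step: C2-C6 forms between the two carbons that carry no bond to each other in the reactants, and O1-C8 forms between the terminal oxygen of one reactant and the ring carbon of the other. No bond is marked to break outright; C2-N9 drops from a triple to a double bond, and C6-C8 drops to a single bond. The whole change is `FC(F)(F)[C:2]#[N+:9][O-:1].O=C1CC[CH:8]=[C:6]1Br>>O=C1CC[C@H:8]2[O:1][N:9]=[C:2](C(F)(F)F)[C@@:6]12Br`.

One reactant is `[O-][N+]#CC(F)(F)F`, labelled `FC(F)(F)[C:2]#[N+:9][O-:1]`. Its three reacting atoms form a chain, C2, N9, O1. N9 carries the formal positive charge, O1 the formal negative charge, and the trifluoromethyl group stands on C2.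

The other reactant is `O=C1CCC=C1Br`, labelled `O=C1CC[CH:8]=[C:6]1Br`. It is a ketone with a carbon ring of five atoms. C6 bears the bromine and is bonded to the carbonyl carbon. C8 bears one hydrogen and is bonded to a ring methylene group, and a second methylene group links that one to the carbonyl carbon.

The product is `O=C1CC[C@H]2ON=C(C(F)(F)F)[C@@]12Br`, labelled `O=C1CC[C@H:8]2[O:1][N:9]=[C:2](C(F)(F)F)[C@@:6]12Br`. Its new ring holds five atoms, in the order O1, N9, C2, C6, C8, and it shares the edge between C6 and C8 with the original carbon ring. The formal charges on N9 and O1 are gone. The trifluoromethyl group stands on C2, which is doubly bonded to N9. C6 now has four non-hydrogen neighbours: the bromine, the carbonyl carbon, C2 and C8. C8 carries its hydrogen, the ring methylene group and O1. The ketone stands unchanged next to C6.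

As drawn, this reaction is a 1,3-dipolar cycloaddition of a nitrile oxide to an alkene; a card of that class is counted over 31 such reactions that we have computed ourselves, each with a path that joins its two ends; all of them pair a nitrile oxide with a cyclic enone, and have 13 to 17 non-hydrogen atoms in all. The level is ωB97M-V/def2-TZVP//B3LYP-D3(BJ)/def2-SVP in the gas phase, the energies are electronic, and a barrier counts from the separated molecules. From 7.8 kcal/mol to 14.8 kcal/mol run the middle eight tenths of the card's barriers; the median of all is 11.9 kcal/mol. With each member left out in turn, the median of the others misses its barrier by 2.2 kcal/mol on the mean and comes within two kcal/mol for 58% of them. Left out in its turn, this reaction is given 11.7 kcal/mol. Its calculated barrier is 13.5 kcal/mol. Against the card's middle eight tenths this barrier lies inside the span. At 1.8 kcal/mol too low, the estimate's miss is about as large as the card's mean error of 2.2 kcal/mol. At the saddle point, for C2-C6 eight of ten of the card's reactions have 2.10 Å to 2.29 Å, the card estimates 2.20 Å, and the calculation gives 2.20 Å; for O1-C8 eight of ten of the card's reactions have 2.11 Å to 2.58 Å, the card estimates 2.41 Å, and the calculation gives 2.26 Å. The saddle point is early, judged by how far the bond changes have come.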